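`C[C:7]1=[CH:6][CH:3]=[CH:8][C@:5]1(C)[CH:9]=O>>C[C:7]1=[C:5](C)[C@@H:8]([CH:9]=O)[CH:3]=[CH:6]1`

`C[C@@:5]1([CH:9]=O)[CH:8]=[CH:3][CH:6]=[C:7]1Cl>>C[C:5]1=[C:7](Cl)[CH:6]=[CH:3][C@H:8]1[CH:9]=O`

The pair shown is made of two reactions of a single class: from left to right as drawn, a [1,5]-sigmatropic shift of an acyl group around a cyclopentadiene ring each time.

The methyl member and the chloro member share one frame: on the left-hand side stands a five-membered carbon ring with double bonds C6-C7 and C8-C3, and with C5 carrying a methyl group and the formyl carbon C9. On the right-hand side stands one molecule with the same five ring carbons, the formyl group on C8 and the methyl group on C5. The bond C9-C8 is new on the right-hand side, and C9-C5 is gone. C5-C7 rises to a double bond and C3-C6 rises to a double bond. C8-C3 drops to a single bond and C6-C7 drops to a single bond. The one group that differs is the group on C7: a methyl group in the methyl member, a chlorine atom in the chloro member. On both sides it sits on C7, an atom whose bonds change; C7 is bonded to C5, which holds C9 on the left-hand side, and is two ring bonds from C8, which holds C9 on the right-hand side.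

Either member's reaction energy is a difference between the reactant and the product, each at its lowest located minimum: right-hand side less left-hand side; neither kind of energy has structures of its own: structures and harmonic frequencies are those of B3LYP-D3(BJ)/def2-SVP; the four reaction energies are computed at B3LYP-D3(BJ)/def2-SVP for the gas phase; lower means further towards the negative; at 1.0 kcal/mol or less apart, two reaction energies are too close to call; free energy is meant at 298.15 K, with each molecule as an ideal gas at 1 atm.

In electronic energy the methyl member shows a reaction energy of -0.3 kcal/mol, the chloro member one of -1.4 kcal/mol: the chloro member is lower in reaction energy by 1.1 kcal/mol.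

For the reaction energy in free energy the calculation returns -1.4 kcal/mol for the methyl member and -2.4 kcal/mol for the chloro member; with a difference of 1.0 kcal/mol no lower member is named.

Subtracting the methyl member's reaction energy from the chloro member's gives the energy of a formal exchange: the chloro member's reaction forwards, the methyl member's backwards.

The shifts from electronic energy to free energy are -1.1 kcal/mol (the methyl member) and -1.0 kcal/mol (the chloro member); the difference was -1.1 kcal/mol and becomes -1.0 kcal/mol: a change of 0.1 kcal/mol.

Within the class (126 counted pairs from 121 reactions), 0.4 kcal/mol is the median size of a difference's change, 0.8 kcal/mol that of a reaction energy's shift; in eight pairs out of ten the change is 1.1 kcal/mol or less; a lower member can be named in electronic energy in 60 pairs: in free energy the same member is lower in 49, the other in none, and the call is too close in 11; this pair was itself counted.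

Looking ahead to the next pair of this class, take the difference as it stands in electronic energy and use that value in free energy: eight pairs out of ten stay within 1.1 kcal/mol; in 49 of the 60 ranked pairs the lower member stays the same; for a single reaction energy the median shift is 0.8 kcal/mol, two times the difference's 0.4 kcal/mol or more; the accuracy of the harmonic treatment is not what these counts test.

For this pair the rule is off by 0.1 kcal/mol, a miss within the 1.1 kcal/mol that covers eight pairs in ten; the chloro member lies lower in electronic energy, while in free energy no lower member can be named.

How often such an estimate holds was counted on some computed cases of the class; for further cases it may hold less often.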